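I look at the drawn step before anything else: `C/[CH:9]=[CH:8]\[CH:5]=[CH2:3].CC(=O)OC[CH:4]=[O:7]>>CC(=O)OC[C@H:4]1[CH2:3][CH:5]=[CH:8][C@H:9](C)[O:7]1`. C9 carries a methyl group. C3 is a plain methylene end of the diene. C4 is the aldehyde carbon and O7 is its oxygen. C4 carries the acetoxymethyl group, with the ester one methylene away. The diene is drawn cis at C8-C9.

As drawn, from left to right, this step is a hetero-Diels-Alder reaction of a diene with a heterodienophile.

I read off what has to change. Two bonds form: C3-C4 and C9-O7. C4-O7 drops to a single bond. C3-C5 drops to a single bond. C8-C9 drops to a single bond. C5-C8 rises to a double bond. The product ring holds six atoms, and O7 is one of them.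

How high should the climb be? The forecaster judged that an unactivated aldehyde without a catalyst was a poor dienophile. It reasoned that the ester would help only a little across the methylene spacer. It reasoned that the cis methyl on C9 would push the barrier up.

And the energy of the whole step? The forecaster reasoned that two pi bonds going over into two sigma bonds would release energy. It reasoned that the strong carbonyl pi bond would keep the release below the all-carbon case.

Now I want energies. From here on, unless the sentence names something else, read every energy as electronic energy at ωB97M-V/def2-TZVP on geometries from B3LYP-D3(BJ)/def2-SVP in the gas phase and every barrier as measured from the separated molecules. The calculation finds a 26.1 kcal/mol barrier above the separated molecules, in electronic energy at ωB97M-V/def2-TZVP//B3LYP-D3(BJ)/def2-SVP in the gas phase. The blind forecast of 29.0 kcal/mol for the barrier in electronic energy above the separated molecules at ωB97M-V/def2-TZVP//B3LYP-D3(BJ)/def2-SVP in the gas phase lies 2.9 kcal/mol over the calculated value.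

I move the zero next. The reactant end of the path is the complex of the two partners, and that start carries a 27.9 kcal/mol barrier above the complex of the two partners, in electronic energy at ωB97M-V/def2-TZVP//B3LYP-D3(BJ)/def2-SVP in the gas phase. Counted from the complex of the two partners the barrier in electronic energy at B3LYP-D3(BJ)/def2-SVP in the gas phase is 3.6 kcal/mol higher than counted from the separated molecules. Keep basis-set superposition in mind: with a double-zeta basis, partners that sit close use each other's basis functions, so the complex and the saddle point both come out a few kcal/mol too low relative to the separated molecules.

I turn to the method now. I keep the geometries fixed and change only the energy evaluation. On the geometries optimised at B3LYP-D3(BJ)/def2-SVP, the saddle point's and those of the minima on both sides, the barrier in electronic energy above the separated molecules in the gas phase comes to 19.6 kcal/mol at B3LYP-D3(BJ)/def2-SVP, 27.8 kcal/mol at B3LYP/6-31G(d), 27.1 kcal/mol at ωB97X-D/def2-TZVP and 26.1 kcal/mol at ωB97M-V/def2-TZVP. I take each shift against the geometry's own method. In electronic energy in the gas phase, the change from B3LYP-D3(BJ)/def2-SVP to B3LYP/6-31G(d)//B3LYP-D3(BJ)/def2-SVP raises the barrier, counted from the separated molecules, by 8.2 kcal/mol. In electronic energy in the gas phase, the change from B3LYP-D3(BJ)/def2-SVP to ωB97X-D/def2-TZVP//B3LYP-D3(BJ)/def2-SVP raises the barrier, counted from the separated molecules, by 7.5 kcal/mol.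

The medium comes last for the barrier. I start with toluene. The barrier, counted from the separated molecules, rises by 1.5 kcal/mol on the way from the gas phase into a conductor-like polarizable continuum model of toluene, at B3LYP-D3(BJ)/def2-SVP, in electronic energy. The barrier, counted from the separated molecules, rises by 1.8 kcal/mol on the way from the gas phase into the SMD (solvation model based on density) continuum model of toluene, at B3LYP-D3(BJ)/def2-SVP, in electronic energy. I go on to acetonitrile. The barrier, counted from the separated molecules, rises by 2.9 kcal/mol on the way from the gas phase into a conductor-like polarizable continuum model of acetonitrile, at B3LYP-D3(BJ)/def2-SVP, in electronic energy. The barrier, counted from the separated molecules, rises by 3.0 kcal/mol on the way from the gas phase into the SMD (solvation model based on density) continuum model of acetonitrile, at B3LYP-D3(BJ)/def2-SVP, in electronic energy.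

That leaves where the step leads. The path ends with a reaction energy of -27.2 kcal/mol between the minima at the two ends of the path, in electronic energy at ωB97M-V/def2-TZVP//B3LYP-D3(BJ)/def2-SVP in the gas phase. Beside it stands a reaction energy of -24.4 kcal/mol between the minima at the two ends of the path, in electronic energy at B3LYP-D3(BJ)/def2-SVP in the gas phase. The separated molecules give a reaction energy of -30.3 kcal/mol between the separate, relaxed molecules of the two sides, in electronic energy at ωB97M-V/def2-TZVP//B3LYP-D3(BJ)/def2-SVP in the gas phase. The blind forecast of -18.0 kcal/mol for the reaction energy in electronic energy between the separate, relaxed molecules of the two sides at ωB97M-V/def2-TZVP//B3LYP-D3(BJ)/def2-SVP in the gas phase lies 12.3 kcal/mol over the calculated value.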